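`Cl[C:8][CH2:5]c1ccoc1`

Start at the reactant end of the path, where no bond has yet changed. C8 is joined to two partners, a chlorine atom and C5, which leaves it as the carbene carbon of the molecule. C5 is a saturated carbon: it holds C8, H5, a second hydrogen and a five-membered ring with one oxygen atom in it. The ring is drawn alike on both sides. The whole reaction, with its reacting atoms labelled, is `Cl[C:8][CH2:5]c1ccoc1>>Cl/[CH:8]=[CH:5]/c1ccoc1`. The step drawn here, read from left to right, is a 1,2-shift of hydrogen in a singlet carbene.

Lay the two sides next to each other and the drawn changes can be read off. H5 is bonded to C5 on the left and to C8 on the right, so H5-C5 breaks and H5-C8 forms in the same step. C5-C8 rises to a double bond. On the right, C8 holds chlorine, the former H5 and C5, and C5 holds C8, the remaining hydrogen and the ring. What the drawing leaves open is the energy of this step and the place of its transition state.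

What follows is electronic energy at B3LYP-D3(BJ)/def2-SVP in the gas phase, with each barrier counted from the minimum at the reactant end of the path, wherever nothing else is named. The charges are IAO charges and the bond orders are of Wiberg's kind, in the IAO basis. The atoms to look at are H5, C5 and C8. How far does H5 stand from C8, and from C5, at the opening point of the stretch in which the bonds change? 5% into the stretch of the path in which the bonds change, the electronic energy at B3LYP-D3(BJ)/def2-SVP in the gas phase stands at 2.0 kcal/mol above the minimum at the reactant end of the path; H5-C8 is 1.80 Å long (bond order 0.11), H5-C5 is 1.14 Å long (0.79).

H5 is the atom that moves between C5 and C8. How high is the barrier on that path? The calculation finds a barrier that comes to 7.0 kcal/mol above the minimum at the reactant end of the path, in electronic energy at B3LYP-D3(BJ)/def2-SVP in the gas phase. Beside it stands a barrier that comes to 7.4 kcal/mol above the minimum at the reactant end of the path, in electronic energy at ωB97M-V/def2-TZVP//B3LYP-D3(BJ)/def2-SVP in the gas phase.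

Where on the stretch does the transition state lie? The transition state is reached at 49% of the stretch of the path in which the bonds change.

Is that transition state early or late? Early or late is judged here by the bond orders: on average the two forming and breaking bonds have come 42% of their way at the transition state (early under 40%, late over 60%), which makes it central; the place on the way, in per cent of the stretch, is a second measure. Along the path the bonds change in one stage.

The atoms to look at next are again C8 and C5, at the closing point of the stretch. What lengths and bond orders do H5-C8 and H5-C5 have there? 100% into the stretch of the path in which the bonds change, the electronic energy at B3LYP-D3(BJ)/def2-SVP in the gas phase stands at 22.8 kcal/mol below the minimum at the reactant end of the path; H5-C8 is 1.13 Å long (bond order 0.89), H5-C5 is 1.77 Å long (0.04). The point at 100% of that stretch is not the path's end: its energy stands 42.9 kcal/mol above the minimum at the product end of the path. The step as drawn carries a -65.7 kcal/mol reaction energy between the minima at the two ends of the path, in electronic energy at B3LYP-D3(BJ)/def2-SVP in the gas phase.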